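Student: In `COC[C:6](COC)=[C:4]=O.C[C:8]#[CH:3]>>COC[C:6]1(COC)[C:4](=O)[C:8](C)=[CH:3]1`, which bonds have to be made and broken, how far does the barrier depend on the kind of calculation, and what do I allow for on a next step of this class?

Tutor: Two bonds have to be made, C6-C3 and C4-C8, and no bond breaks outright; C6-C4 drops to a single bond and C8-C3 drops to a double bond. As drawn, from left to right, this step is a [2+2] cycloaddition of a ketene with an alkyne to a cyclobutenone. Take the two molecules in turn, reading them from the labels. The ketene has a chain of three atoms: C6, then C4, then the oxygen, joined by two double bonds. C4 carries only C6 and that oxygen. C6 carries two identical substituents, each a methoxymethyl group: a methylene carbon bearing an ether oxygen with a methyl group on it. Neither of these groups takes part in any bond change. The alkyne is propyne, with C8 and C3 joined by a triple bond. C8 carries a methyl group and C3 carries one hydrogen. The labels fix the pairing of the ends: C6, the substituted end of the ketene, joins C3, the hydrogen-bearing end of the alkyne, while C4, the central carbon of the ketene, joins C8, the methyl-bearing end. The product, `COC[C:6]1(COC)[CH:3]=[C:8](C)[C:4]1=O`, holds a new four-membered carbon ring, with C6, C4, C8 and C3 in that order around it. C6 now bears both methoxymethyl groups, C4 keeps its oxygen as a ketone, C8 keeps the methyl group and C3 keeps the hydrogen, with the ring's one double bond between C8 and C3.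

Both barriers are electronic energies in the gas phase, counted from the separated molecules, on geometries from B3LYP-D3(BJ)/def2-SVP. At B3LYP/def2-SVP this step's barrier is 33.2 kcal/mol, at B3LYP-D3(BJ)/def2-SVP 25.9 kcal/mol: a move by -7.3 kcal/mol. The class's own record, 33 steps computed alike: a median move of -6.1 kcal/mol, eight of ten from -8.1 kcal/mol to -4.7 kcal/mol: this step lies inside that span. A next step of this class computed alike: its barrier at B3LYP/def2-SVP plus the class's median, give or take 2.0 kcal/mol, is what to expect at B3LYP-D3(BJ)/def2-SVP: it held in eight of ten or more of these steps. For this step the sum is 27.1 kcal/mol and the barrier at B3LYP-D3(BJ)/def2-SVP 25.9 kcal/mol: 1.2 kcal/mol apart, within the allowance; taken as it is, the barrier at B3LYP/def2-SVP misses that at B3LYP-D3(BJ)/def2-SVP by 7.3 kcal/mol; this step is one of the 33 steps counted.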